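What would someone who sees only the two drawn structures think first? The forecaster pictured a closed transfer in which one molecule hands over both a hydrogen and a carbon. Before that thought can be retold, the names have to be settled: partner A is `[CH4:4]`, which bears H4 and C4, and partner B is `C=[C:5]=[N:3][C:7](=[CH2:2])O`, which bears C2, N3, C5 and C7. The whole change reads `C=[C:5]=[N:3][C:7](O)=[CH2:2].[CH4:4]>>C=[C:5](/[N:3]=[C:7](/O)[CH3:2])[CH3:4]`. From the drawing alone, C4-H4 breaks, C2-H4 forms and C4-C5 forms. The reacting atoms make a ring of six atoms at the transition state.

The forecaster reasoned that the height of the barrier would depend on the molecule that gives up the hydrogen. It reasoned that the bond to be broken should be strong and unpolarised, and that this molecule would offer no orbital suited to steadying the partial bonds. The forecaster thought that the hydroxyl group on C7 should help C2 to accept the hydrogen. It thought that C5 would be electrophilic enough to help as well, but that neither aid could make up for breaking such a bond in a ring that should force a bent transfer. The forecaster concluded that the barrier would lie above that of ordinary reactions of this type.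

On the geometry, the forecaster reasoned that the hydrogen should lie roughly midway between its two carbons. It expected the breaking bond to be the shorter of the two, since the accepting carbon was mistakenly thought to be of like basicity; that enol carbon is in fact far less basic than a methyl anion. On the place of the saddle point, the forecaster argued that a strongly downhill step should pull it toward the reactants, while a stiff bond would push it the other way. It guessed a central transition state.

What has to be known first? The position of the hydrogen. At the start of the path the optimised structure has a C4-H4 distance of 1.10 Å at the reactant end of the path. At the saddle point the same pair of atoms shows a C4-H4 distance of 1.34 Å at the transition state. For this breaking bond, the forecast of 1.35 Å for C4-H4 came out 0.01 Å too long, which counts as a hit. Where does the hydrogen stand with respect to its new carbon? The optimised saddle point has a C2-H4 distance of 1.48 Å. The forecast of 1.45 Å for C2-H4 came out 0.03 Å too short, which counts as a hit. The carbon-carbon contact completes the ring, and the structure carries a C4-C5 distance of 2.15 Å, to be set beside a C4-C5 distance of 1.51 Å at the product end of the path.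

Distances alone do not say how far a bond has changed, and a second measure is needed. Its definition comes before its use: the bond orders are of Wiberg's kind, in the IAO basis and the charges are IAO charges, at B3LYP-D3(BJ)/def2-SVP. By that measure, C4-H4 has made 48% of its change in bond order at the transition state. For the two bonds being made, C2-H4 has made 40% of its change in bond order, and C4-C5 has made 38% of its change in bond order. Over all three, the three forming and breaking bonds have made 42% of their change in bond order on average. As to where the saddle point lies on the path, the blind forecast that the transition state would be central holds: the transition state is central.

Does charge move between the molecules while this happens? In the calculation, partner A has given up 0.10 e of charge at the transition state.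

What remains is the energy, and here a convention must be fixed before any value means anything: barriers are counted from the complex of the two partners; unless something else is named they are given in electronic energy, in the gas phase, at ωB97M-V/def2-TZVP//B3LYP-D3(BJ)/def2-SVP. What does it cost to bend each molecule into shape, and what comes back from their contact? The decomposition says that the 30.0 kcal/mol of electronic energy to distort partner A, the 34.4 kcal/mol of electronic energy to distort partner B and the electronic interaction energy of -21.9 kcal/mol between them add up to the barrier of 42.5 kcal/mol in electronic energy above the separated molecules at B3LYP-D3(BJ)/def2-SVP in the gas phase. Which of the two costs is the greater? Here the electronic distortion energy of partner B at B3LYP-D3(BJ)/def2-SVP in the gas phase, 34.4 kcal/mol, is larger than that of partner A, 30.0 kcal/mol. How does the path end? Its two ends are linked by a reaction energy in electronic energy between the minima at the two ends of the path at ωB97M-V/def2-TZVP//B3LYP-D3(BJ)/def2-SVP in the gas phase that comes to -39.7 kcal/mol. And how high is the climb from the complex itself? The calculation finds a 49.1 kcal/mol barrier in electronic energy above the complex of the two partners at ωB97M-V/def2-TZVP//B3LYP-D3(BJ)/def2-SVP in the gas phase. Against that value, the blind forecast of 55.0 kcal/mol for the barrier in electronic energy above the complex of the two partners at ωB97M-V/def2-TZVP//B3LYP-D3(BJ)/def2-SVP in the gas phase came out 5.9 kcal/mol too high.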